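Trifluoromethyl member: `[CH2:9]=[S+:7][O-:6].C[C:8](C)=[CH:2]C(F)(F)F>>C[C:8]1(C)[O:6][S:7][CH2:9][C@@H:2]1C(F)(F)F`. 4-pyridyl member: `[CH2:9]=[S+:7][O-:6].C[C:8](C)=[CH:2]c1ccncc1>>C[C:8]1(C)[O:6][S:7][CH2:9][C@@H:2]1c1ccncc1`. The pair shown is made of two reactions of a single class: from left to right as drawn, a 1,3-dipolar cycloaddition of a sulfine (a thiocarbonyl oxide) to an alkene each time.

Same in both: the sulfine `[CH2:9]=[S+:7][O-:6]` on the left, where C9 is a methylene end double-bonded to S7, and S7 carries O6, with a formal plus on S7 and a formal minus on O6. Its partner on the left is an alkene each time, `C[C:8](C)=[CH:2]C(F)(F)F` in the trifluoromethyl member and `C[C:8](C)=[CH:2]c1ccncc1` in the 4-pyridyl member, with a C2-C8 double bond and two methyl groups on C8. The right-hand side is one molecule: `C[C:8]1(C)[O:6][S:7][CH2:9][C@@H:2]1C(F)(F)F` for the trifluoromethyl member, `C[C:8]1(C)[O:6][S:7][CH2:9][C@@H:2]1c1ccncc1` for the 4-pyridyl member. Its ring has five atoms: C8, O6, S7, C9 and C2. Two bonds are new in both reactions: C9-C2 forms and O6-C8 forms. C9-S7 drops to a single bond, C2-C8 drops to a single bond, and the formal charges on S7 and O6 are gone. The one group that is changed stands on C2: trifluoromethyl in one member, 4-pyridyl in the other. It is bonded directly to C2 on each side, so it sits on an atom whose bonds change: an alkene carbon on the left, a ring carbon on the right.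

Which member has the lower, that is the more negative, reaction energy is said only for differences above 1.0 kcal/mol; the four reaction energies are computed at B3LYP-D3(BJ)/def2-SVP for the gas phase; structures are not part of the comparison: reactants and products are those of B3LYP-D3(BJ)/def2-SVP, and so are the harmonic frequencies; one definition serves both members: right-hand side less left-hand side, taken between the separate, relaxed molecules of the two sides; free energy is meant at 298.15 K, with each molecule as an ideal gas at 1 atm; both reactions join two molecules into one; the entropy lost with the free motion of two molecules enters only the free energy, with a plus sign. The reaction energies in electronic energy are -48.2 kcal/mol (the trifluoromethyl member) and -45.9 kcal/mol (the 4-pyridyl member); the two differ by 2.3 kcal/mol, with the trifluoromethyl member the lower. In free energy the reaction energy of the trifluoromethyl member is -28.9 kcal/mol and that of the 4-pyridyl member -27.4 kcal/mol; the two differ by 1.5 kcal/mol, with the trifluoromethyl member the lower. Run the 4-pyridyl member's reaction forwards and the trifluoromethyl member's backwards, on paper: the energy of that exchange is the 4-pyridyl member's reaction energy less the trifluoromethyl member's. On going from electronic energy to free energy the reaction energy of the trifluoromethyl member shifts by +19.3 kcal/mol, the one of the 4-pyridyl member by +18.5 kcal/mol; the difference was +2.3 kcal/mol and becomes +1.5 kcal/mol: a change of 0.8 kcal/mol. Within the class (480 counted pairs from 376 reactions), the median sizes are 18.6 kcal/mol for the shift of a reaction energy and 0.5 kcal/mol for the change of a difference; in eight pairs out of ten the change stays at 1.0 kcal/mol or less; for the 374 pairs that can be ranked in electronic energy, the ranking in free energy is the same in 337, reversed in none and too close to call in 37; this pair was itself counted. For a pair of the class that was not counted, take the difference as it stands in electronic energy and use that value in free energy: eight pairs out of ten stay within 1.0 kcal/mol; of the 374 ranked pairs the ranking survives in 337; one reaction energy alone shifts by 18.6 kcal/mol in the median, at least double the 0.5 kcal/mol of a difference; the 1.0 kcal/mol reflects how the differences scatter, not how accurate the harmonic treatment is. Held against that rule, this pair's difference changes by 0.8 kcal/mol, within the rule's 1.0 kcal/mol; and the trifluoromethyl member keeps the lower reaction energy from electronic energy to free energy.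

How often such an estimate holds was counted on some computed cases of the class; for further cases it may hold less often.

Oxidised sulfur needs a larger basis than def2-SVP. With the geometries unchanged, a better level, ωB97M-V/def2-TZVP, gives electronic reaction energies of -38.6 kcal/mol for the trifluoromethyl member and -38.0 kcal/mol for the 4-pyridyl member. By those values the two reaction energies are too close to rank. In free energy, by the same corrections as above, they become -19.3 kcal/mol for the trifluoromethyl member and -19.5 kcal/mol for the 4-pyridyl member, so there the two reaction energies are too close to rank.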